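Start with what you can read off the drawing, `Fc1ccccc1-[n:5]1[n:6][n:3][c:4](C(F)(F)F)[n:7]1>>Fc1ccccc1[N-:5][N+:7]#[C:4]C(F)(F)F.[N:6]#[N:3]`: which groups sit on the reacting atoms? The step drawn here, read from left to right, is a loss of dinitrogen from a 2-substituted tetrazole to a nitrile imine.

Now look at the reactant. It has a five-membered ring of four nitrogens and one carbon, joined in the order N5, N6, N3, C4, N7 and back to N5. What sits on N5? A phenyl ring, bound through one of its carbons, and the carbon next to that one carries a fluorine. What sits on C4? A trifluoromethyl group. N6, N3 and N7 carry no substituent.

Which bonds break? Two of them: C4-N3 and N5-N6. What do those two breaks release? N6 and N3 leave the ring as one molecule, dinitrogen, drawn with a triple bond between its two atoms. What remains is an open chain in which N5 is bonded to N7, and N7 to C4. How is that chain drawn? C4-N7 appears as a triple bond, and C4 keeps the trifluoromethyl group as its other partner. Where do the formal charges stand? N5 carries the negative one and N7 the positive one.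

As its zero a barrier has the reactant at its lowest located minimum; the geometries are those optimised in the gas phase, and a solvent model enters by single-point energies on them; the barriers told here are electronic energies, all at B3LYP-D3(BJ)/def2-SVP. For this step the calculation gives a barrier of 37.1 kcal/mol in the gas phase and of 40.4 kcal/mol in a conductor-like polarizable continuum model of acetonitrile, a shift of +3.3 kcal/mol with the change of medium. Looking at all 274 counted steps of this class, the same change of medium shifts the barrier by +3.0 kcal/mol in the median, and by +1.0 kcal/mol to +3.6 kcal/mol in eight of ten; this step belongs to those counted and lies within that span. For a further step that belongs to this class, the barrier in the gas phase plus 3.0 kcal/mol serves as the estimate of the one in the conductor-like model of acetonitrile, the margin being 2.0 kcal/mol, the span's greatest distance from the median; what the margin covers is the shift's spread among the counted steps, not a model's error; at 2.0 kcal/mol the margin is over half of the median's 3.0 kcal/mol: the rule says which way the barrier shifts rather than how far. On the present step 37.1 kcal/mol plus 3.0 kcal/mol comes out at 40.1 kcal/mol; in the conductor-like model of acetonitrile the calculation finds 40.4 kcal/mol, and that leaves 0.3 kcal/mol, inside the margin; the barrier in the gas phase, left as it is, lies 3.3 kcal/mol from the value computed in the conductor-like model of acetonitrile.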